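What does the transition state of the step `C/[CH:9]=[CH:4]/[CH2:3][SiH2:2]c1cc(F)cc(F)c1>>C[C@H:9]([CH:4]=[CH2:3])[SiH2:2]c1cc(F)cc(F)c1` look like, how far has each bond come there, and how high is its barrier?

Si2-C9 has to form and Si2-C3 has to break. In the same step, C3-C4 rises to a double bond and C4-C9 drops to a single bond. The step drawn here, read from left to right, is a 1,3-silyl shift of an allylsilane. Si2 carries two hydrogens and an aryl ring with two fluorine atoms, and all three stay attached to it from reactant to product. C9 bears a methyl group and C3 bears two hydrogens, so Si2 moves from C3 to C9 across C4.

Three questions are open from the drawing. Does an intermediate lie on the path? How long are the two silicon-carbon bonds at the top? And which of them has changed further by then?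

The calculation finds that the path has a single stage. The optimised structure has lengths of 2.28 Å for Si2-C9 and 2.33 Å for Si2-C3 at the transition state. For comparison, the two ends of the path have an Si2-C3 distance of 1.90 Å at the reactant end of the path and an Si2-C9 distance of 1.91 Å at the product end of the path.

To follow the change in bonding, a word on the measures used: the bond orders are of Wiberg's kind, in the IAO basis and the charges are IAO charges. The saddle structure shows an Si2-C9 bond order of 0.29 at the transition state and an Si2-C3 bond order of 0.27. In terms of progress, Si2-C9 stands at 32% of its change in bond order, while Si2-C3 stands at 72% of its change in bond order. At the transition state, Si2-C9 is less advanced than Si2-C3. Within the carbon chain, the same structure has a C3-C4 bond order of 1.28 at the transition state and a C4-C9 bond order of 1.29.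

Where does this structure lie between reactant and product? On average the two forming and breaking bonds stand at 52% of their change in bond order, and the saddle point is central.

What charge does the moving silicon carry, and what of C9, the carbon that receives it? For silicon, the calculation has 0.79 e on Si2 at the reactant end of the path against 0.86 e on Si2 at the transition state. Beside these stand -0.14 e on C9 at the reactant end of the path and -0.26 e on C9 at the transition state.

How high is the climb, and where does the step end? For these two questions, what follows is electronic energy at B3LYP-D3(BJ)/def2-SVP in the gas phase wherever nothing else is named, with each barrier counted from the minimum at the reactant end of the path. The calculation gives a barrier in electronic energy above the minimum at the reactant end of the path at B3LYP-D3(BJ)/def2-SVP in the gas phase that comes to 48.0 kcal/mol. For the end of the step, it has a reaction energy in electronic energy between the minima at the two ends of the path at B3LYP-D3(BJ)/def2-SVP in the gas phase that comes to 3.4 kcal/mol.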